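Bonds to account for in `N#C[C:4]1(C#N)[CH2:7][N:5]1c1ccc(-c2ccc(F)cc2)cc1>>N#C[C-:4](C#N)[N+:5](c1ccc(-c2ccc(F)cc2)cc1)=[CH2:7]`: C4-C7 breaks, and N5-C7 rises to a double bond; no new pair of atoms gets joined. Note to self on the starting molecule: it is a neutral three-membered ring made of N5, C4 and C7, one nitrogen and two carbons. C4 carries two cyano groups and has no hydrogen. C7 is a methylene carbon with two hydrogens and no other group. N5 carries an aryl group that needs spelling out: a phenyl ring bound to N5 through one carbon. Para to that carbon sits an outer phenyl ring, and a fluorine sits on this outer ring, para to the link between the two rings. In the product the three-membered ring is gone: C4 and C7 are now the two ends of an open chain with N5 in the middle. C4 now bears a formal negative charge and N5 a formal positive one, and the molecule as a whole stays neutral. 49 reactions that we have computed ourselves make up a card (the numbers of one class's reactions, counted together) of this reaction's class: each is, as drawn, a ring opening of an aziridine to an azomethine ylide; without exception they start from an aziridine-2,2-dicarbonitrile with an aryl or hetaryl group on nitrogen. At ωB97M-V/def2-TZVP//B3LYP-D3(BJ)/def2-SVP in the gas phase, all energies are electronic; a barrier counts from the minimum at the reactant end of the path. Half of the card's barriers lie under 32.6 kcal/mol, half over it; the middle eight tenths reach from 32.1 kcal/mol to 33.5 kcal/mol. Estimating each member by the median of all the others gives a mean absolute error of 0.6 kcal/mol, and 98% of the members come out within two kcal/mol. The other members' median gives this reaction 32.6 kcal/mol. Calculated, this reaction's barrier is 32.4 kcal/mol. Of the card's barriers eight in ten fill a range, and this one lies inside it. 0.2 kcal/mol too high: so the estimate came out, a miss smaller than the card's mean error of 0.6 kcal/mol. At the saddle point, the card has C4-C7 between 2.00 Å and 2.02 Å in eight of ten reactions and estimates 2.01 Å; calculated: 2.00 Å.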